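`CC(C)(C)[C@@H:9]1[CH:2]=[CH:6][CH2:8][CH:5]=[CH:7]1`

What happens to the atoms in this step, and what barrier does it carry?

Start with the drawing, where a tert-butyl group sits on C9 and a methylene carbon, C8, stands opposite it in the ring: `CC(C)(C)[C@@H:9]1[CH:2]=[CH:6][CH2:8][CH:5]=[CH:7]1>>CC(C)(C)[c:9]1[cH:2][cH:6][cH:8][cH:5][cH:7]1.[H][H]`. The step drawn here, read from left to right, is a loss of dihydrogen from a cyclohexa-1,4-diene to an arene.

The reactant is a six-membered carbon ring with two double bonds, C2-C6 and C5-C7. C9 also carries H9, and its ring neighbours are C2 and C7, each a carbon of one double bond. C8 carries H8 and one further hydrogen, and its ring neighbours are C6 and C5. Two bonds break, C9-H9 and C8-H8, and one bond forms, H9-H8. The products are dihydrogen, made of H9 and H8, and tert-butylbenzene. In the product ring, C9 bears no hydrogen and C8 bears one. C9-C2, C9-C7, C6-C8 and C8-C5 are drawn single in the reactant and gain double-bond character in the product. C2-C6 and C5-C7, double in the reactant, are arene bonds in the product.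

The geometries are those optimised in the gas phase, and a solvent model enters by single-point energies on them; the level is B3LYP-D3(BJ)/def2-SVP throughout, and the kind of energy is electronic; the zero of every barrier is the reactant at its lowest located minimum. For this step the calculation gives a barrier of 44.4 kcal/mol in a conductor-like polarizable continuum model of acetonitrile and of 44.7 kcal/mol in the SMD (solvation model based on density) continuum model of acetonitrile: the change of model shifts the barrier by +0.3 kcal/mol. Across the 117 steps counted in this class, eight of ten shifts lie from +0.2 kcal/mol to +0.3 kcal/mol, around a median of +0.3 kcal/mol; this step is one of the counted; it lies at the upper edge of that span. If a further step of this class is in question, the estimate of the barrier in the SMD model of acetonitrile is the value in the conductor-like model of acetonitrile plus 0.3 kcal/mol, plus or minus 0.1 kcal/mol (so far does the span reach from its median); the margin tells how well the one model's barrier can stand in for the other's, nothing on either model's accuracy. Put to this step, the rule gives 44.4 kcal/mol plus 0.3 kcal/mol, or 44.7 kcal/mol: to the tenth the barrier computed in the SMD model of acetonitrile; had nothing been added, 0.3 kcal/mol would lie between the two.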